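Which bonds does `CO[CH2:2][CH2:4][S@:8](C)=[O:5]>>CO[CH:2]=[CH2:4].C[S:8][OH:5]` make and break, and how high is the barrier of that change? The step drawn here, read from left to right, is a sulfoxide syn elimination. H2-O5 has to form, while H2-C2 and C4-S8 have to break. The reactant `CO[CH2:2][CH2:4][S@:8](C)=[O:5]` is a sulfoxide with a stereocentre at S8, which bears the oxygen O5, a methyl group and the chain carbon C4. That chain has two methylene carbons, C4 and C2, and C2 carries a methoxy group. H2 is one of the two hydrogens on C2, and it passes to O5. The step gives two products. In `[CH2:4]=[CH:2]OC`, C2-C4 rises to a double bond, with the methoxy group and one hydrogen on C2 and a methylene end at C4. In `C[S:8][OH:5]`, O5 bears the former H2 and is singly bound to S8, which keeps its methyl group. The geometries come from B3LYP-D3(BJ)/def2-SVP; the barriers, electronic energies in the gas phase, count from the reactant at its lowest located minimum. 26.0 kcal/mol at B3LYP-D3(BJ)/def2-SVP, 39.6 kcal/mol at ωB97M-V/def2-TZVP: this step's barrier moves by +13.6 kcal/mol between the two. Among the 65 steps of its class computed alike the median move is +12.1 kcal/mol; between +10.2 kcal/mol and +13.9 kcal/mol lie eight of ten: this step lies inside that span. Take the barrier at B3LYP-D3(BJ)/def2-SVP of a next step computed alike and add the median of its class; the barrier at ωB97M-V/def2-TZVP should lie within 1.9 kcal/mol of that: the sum lay that near in eight of ten or more of the steps counted. This step's own barriers, 26.0 kcal/mol at B3LYP-D3(BJ)/def2-SVP and 39.6 kcal/mol at ωB97M-V/def2-TZVP, differ by 13.6 kcal/mol; the sum with the median, 38.1 kcal/mol, is 1.5 kcal/mol off, within the allowance. The 65 steps counted include this step.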